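`CS[C:9](=[S:8])[O:6][c:7]1ccccc1`

Question: what does a propanoyl group on the aryl ring do to the shift of that ring from O6 to S8, going from the step `CS[C:9](=[S:8])[O:6][c:7]1ccccc1>>CS[C:9]([S:8][c:7]1ccccc1)=[O:6]` to the step `CCC(=O)c1cc[c:7]([O:6][C:9](SC)=[S:8])cc1>>CCC(=O)c1cc[c:7]([S:8][C:9](SC)=[O:6])cc1`?

Answer: C7-S8 has to form and C7-O6 has to break, both at the ring carbon C7. In the same step, O6-C9 rises to a double bond and C9-S8 drops to a single bond, with C9 keeping both of its partners.

The one change lies elsewhere. The ring carbon para to C7 carries hydrogen in one member and the propanoyl group in the other. That carbon gains and loses no bond, and it stands next to no reacting atom. The group sits further off, across the ring from C7.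

What stays open can be asked plainly. Does a group at that distance touch the barrier of the step? Do the two bonds at C7 look any different at the transition state? Does the charge on S8 differ, and does the end of the step move?

Here the level is ωB97M-V/def2-TZVP//B3LYP-D3(BJ)/def2-SVP in the gas phase, energies are told in electronic energy and a barrier is measured from the reactant at its lowest located minimum, save where something else is named. On the barrier itself, going from the hydrogen member to the propanoyl member lowers the barrier in electronic energy above the reactant at its lowest located minimum at ωB97M-V/def2-TZVP//B3LYP-D3(BJ)/def2-SVP in the gas phase by 2.1 kcal/mol, from 41.9 kcal/mol to 39.8 kcal/mol.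

Now the transition state of each member. Charges are IAO charges and bond orders are Wiberg bond orders in the IAO basis, at B3LYP-D3(BJ)/def2-SVP. The transition state is central in both members. The group is attached to the ring that C7 belongs to, and C7 is the atom shared by the two bonds in question. Take the forming bond: how long is it? In the calculation, C7-S8 at the transition state of the propanoyl member, 2.28 Å, is shorter than that bond at the transition state of the hydrogen member, 2.32 Å. Then the breaking bond, on the side of O6: C7-O6 at the transition state of the hydrogen member, 1.88 Å, is longer than that bond at the transition state of the propanoyl member, 1.84 Å.

Turning to charge, the two members are about the same in the charge on C7 and the charge on O6, all at the transition state. What of S8, the atom that takes up the ring? Here the charge on S8 at the transition state of the propanoyl member, -0.02 e, is more positive than that at the transition state of the hydrogen member, -0.05 e.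

Where does the step end, once the ring stands on S8 and C9 carries its double bond to O6? The reaction energy in electronic energy between the reactant and the product, each at its lowest located minimum at ωB97M-V/def2-TZVP//B3LYP-D3(BJ)/def2-SVP in the gas phase for the hydrogen member, -14.7 kcal/mol, and that for the propanoyl member, -14.4 kcal/mol, are about the same.

One more pair of barriers stands beside the first, for the reader to weigh how far the effect hangs on the method. The barrier in electronic energy above the reactant at its lowest located minimum at B3LYP-D3(BJ)/def2-SVP in the gas phase for the hydrogen member, 40.4 kcal/mol, is higher than that for the propanoyl member, 38.5 kcal/mol.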